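`CC(=O)[C:5](C)=[N+:6]=[N-:2].N#C[C:9]#[CH:4]`

The ring in which everything happens has five atoms: C5, N6 and N2 from the diazo compound, C4 and C9 from the alkyne. The diazo partner is `CC(=O)[C:5](C)=[N+:6]=[N-:2]`. Its carbon C5 carries a methyl group and an acetyl group and is drawn with a double bond to N6, which bears the formal positive charge; the terminal N2 bears the negative one. The alkyne partner is `N#C[C:9]#[CH:4]`. Here C9 carries the cyano group and C4 carries the hydrogen. The product is `CC(=O)[C@@:5]1(C)[N:6]=[N:2][CH:4]=[C:9]1C#N`, a five-membered ring with two adjacent nitrogens.

Reading the two sides against each other gives the list of changes. C5-C9 forms, and N2-C4 forms. C5-N6 drops to a single bond. The triple bond C9-C4 is drawn as a double bond in the product. C5 ends up with four different neighbours, among them the carbon that holds the cyano group, while the hydrogen-bearing C4 is attached to nitrogen.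

That leaves the things a drawing cannot tell. How high is the climb? Where on the way does the top lie? Does the ring close in one go, or is there a stop between the two new bonds? And how far along does each new bond pick up its share of bonding?

Two conventions are needed for the walk along the path. On energies, unless something else is named, an energy here is an electronic energy at B3LYP-D3(BJ)/def2-SVP in the gas phase, and a barrier is counted from the complex of the two partners. On bonding, by bond order is meant the Wiberg bond order in the IAO basis.

Start at the reactant end and look at the two gaps that have to close, carbon to carbon and nitrogen to carbon. The calculation finds that 2% into the stretch of the path in which the bonds change, the electronic energy at B3LYP-D3(BJ)/def2-SVP in the gas phase stands at 8.2 kcal/mol above the complex of the two partners; C5-C9 is 2.72 Å long (bond order 0.05), N2-C4 is 2.48 Å long (0.08).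

The next thing to look for is the top of the hill. It comes out as a 17.9 kcal/mol barrier in electronic energy above the complex of the two partners at B3LYP-D3(BJ)/def2-SVP in the gas phase. A second energy on the same geometries gives a 19.5 kcal/mol barrier in electronic energy above the complex of the two partners at ωB97M-V/def2-TZVP//B3LYP-D3(BJ)/def2-SVP in the gas phase. As for its place, the transition state lies at 39% of the stretch of the path in which the bonds change. Counting the bonds themselves, judged by how far the bond changes have come, the transition state is early.

Is there a resting place anywhere between the two ends? In the computed profile the path has a single stage.

Now the two new bonds one at a time, each followed through its own change. For the carbon-carbon link, C5-C9 reaches half of its change at 57% of the stretch of the path in which the bonds change. For the nitrogen-carbon link, N2-C4 reaches half of its change at 53% of that stretch.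

What remains is the product end, where the question is what the two gaps have turned into and where the energy has gone. There, 98% into the stretch of the path in which the bonds change, the electronic energy at B3LYP-D3(BJ)/def2-SVP in the gas phase stands at 28.1 kcal/mol below the complex of the two partners; C5-C9 is 1.62 Å long (bond order 0.90), N2-C4 is 1.49 Å long (1.05).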